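Look at the left side of `C[C@@:4]1(C(F)(F)F)[CH2:6][C:1](=O)[O:8]1>>C[C:4](C(F)(F)F)=[O:8].O=[C:1]=[CH2:6]` and read off what sits on the labelled atoms. C4 carries a methyl group and a trifluoromethyl group, and its other two bonds go to C6 and O8. C6 is a methylene carbon, with C4 on one side and C1 on the other. C1 is a carbonyl carbon: its doubly bonded oxygen bears no label, and its two single bonds go to C6 and O8. What do these four atoms make? They make a four-membered ring, a lactone, with the ester link running from C1 to O8. C4 has four different neighbours, so it is a stereocentre.

Now the right side. How many molecules stand there? Two: the ketone `C[C:4](=[O:8])C(F)(F)F`, and ketene, `[CH2:6]=[C:1]=O`. The ketone contains C4 and O8, and C4 still carries its methyl and trifluoromethyl groups. Ketene contains C6 and C1. Which bonds have to go? C6-C4 breaks, and O8-C1 breaks. These two ring bonds share no atom, so the ring falls into two fragments of two atoms each. What happens to the two ring bonds that remain? C4-O8 rises to a double bond. C6-C1 rises to a double bond as well. C1 keeps its carbonyl oxygen, so it ends with two double bonds, one to that oxygen and one to C6. C4 ends with three neighbours, and the stereocentre is gone.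

How high is the saddle point between the lactone and these two molecules?

Energies are electronic, at B3LYP-D3(BJ)/def2-SVP; the barrier is counted from the minimum at the reactant end of the path; each number in a solvent rests on single points at the gas-phase geometries and is set against the gas phase; 0.5 kcal/mol or less counts as about the same. For this step the calculation gives a barrier of 55.9 kcal/mol in the gas phase. Acetonitrile raises the barrier by 1.8 kcal/mol in the conductor-like model and raises it by 2.3 kcal/mol in SMD. Toluene raises the barrier by 0.9 kcal/mol in the conductor-like model and raises it by 1.3 kcal/mol in SMD. Of the two solvents in the conductor-like model, acetonitrile gives the higher barrier, by 0.9 kcal/mol. By charge is meant the IAO charge. The labelled atoms are the four ring atoms of the lactone as drawn, C1, C4, C6 and O8: at them C6-C4 and O8-C1 break, and C6-C1 and C4-O8 each rise to a double bond. Signs aside, the labelled atoms bear 0.33 e more charge at the transition state than at the reactant end of the path. In every 100 steps computed alike whose labelled atoms bear over 0.10 e more charge, signs aside, at the transition state, acetonitrile in the conductor-like model lowers the barrier in 64, raises it in 15 and leaves it about the same in 21: this step belongs to the 15 with the higher barrier; in SMD acetonitrile raises this step's barrier.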